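`C=[CH:6][C:3](=[O:1])/[CH:9]=[CH:5]/N`

Let us start with the bonds, colleagues. C5-C6 forms and C3-C6 breaks. That is the whole of the making and breaking as drawn: the vinyl group, attached through C6, leaves the carbonyl carbon C3 and arrives at C5, the carbon that bears the amino group.

We write the reactant as `C=[CH:6][C:3](=[O:1])/[CH:9]=[CH:5]/N`. C3 carries O1 and is bonded to C6 on one side and to C9 on the other. C9 is doubly bonded to C5. The product is `C=[CH:6][C@H:5](N)[CH:9]=[C:3]=[O:1]`. There C5 has four single bonds and is a stereocentre. C9-C5 drops to a single bond, and C3-C9 rises to a double bond. C3 now holds two double bonds, one to C9 and one to O1, and what remains at that end of the chain is a ketene unit.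

At the saddle point the migrating carbon has to be in touch with its old partner and its new one. We count C6, C3, C9 and C5: four of the five labelled atoms form a ring there, and O1 stands outside it, with a bond of its own that changes.

Now we need an energy, and with it a convention. For everything we write on the board from here, the level is B3LYP-D3(BJ)/def2-SVP in the gas phase and the energies are given in electronic energy, unless something else is named; a barrier is counted from the minimum at the reactant end of the path.

The saddle point and the minima on both sides of it were optimised at that level, and every other level we name is a single point on those structures. What is open, then? How high is the climb at the level of the geometries? What do the other three levels give for the same step? And by how much does each stand away from the starting value?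

We take the barriers in turn, beginning with the level of the geometries, then its partner, then the two levels with the other basis set: with the saddle point and the minima on both sides kept as optimised at B3LYP-D3(BJ)/def2-SVP, the barrier in electronic energy above the minimum at the reactant end of the path in the gas phase comes to 64.9 kcal/mol at B3LYP-D3(BJ)/def2-SVP, 65.2 kcal/mol at B3LYP/def2-SVP, 67.8 kcal/mol at M06-2X/def2-TZVP and 67.1 kcal/mol at ωB97M-V/def2-TZVP.

The reaction energies get a line of their own. For the ketene against the enaminone, the optimisation level yields a 16.8 kcal/mol reaction energy in electronic energy between the minima at the two ends of the path at B3LYP-D3(BJ)/def2-SVP in the gas phase. Its partner returns a 16.9 kcal/mol reaction energy in electronic energy between the minima at the two ends of the path at B3LYP/def2-SVP//B3LYP-D3(BJ)/def2-SVP in the gas phase. Next on the board we have a 13.0 kcal/mol reaction energy in electronic energy between the minima at the two ends of the path at M06-2X/def2-TZVP//B3LYP-D3(BJ)/def2-SVP in the gas phase. The fourth entry is a 12.6 kcal/mol reaction energy in electronic energy between the minima at the two ends of the path at ωB97M-V/def2-TZVP//B3LYP-D3(BJ)/def2-SVP in the gas phase.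

Now the shifts of the barrier, in the same order. As for the dispersion term, at B3LYP-D3(BJ)/def2-SVP, in electronic energy, the D3(BJ) dispersion term moves the barrier, counted from the minimum at the reactant end of the path, by 0.3 kcal/mol, which counts as about the same. For the next level, in electronic energy in the gas phase, the change from B3LYP-D3(BJ)/def2-SVP to M06-2X/def2-TZVP//B3LYP-D3(BJ)/def2-SVP raises the barrier, counted from the minimum at the reactant end of the path, by 2.9 kcal/mol. And for the remaining one, in electronic energy in the gas phase, the change from B3LYP-D3(BJ)/def2-SVP to ωB97M-V/def2-TZVP//B3LYP-D3(BJ)/def2-SVP raises the barrier, counted from the minimum at the reactant end of the path, by 2.2 kcal/mol.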